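How close can a forecast from the structures alone come to the barrier and the transition state of this step?

Let us take it slowly, beginning with what the forecaster had in hand. It could see the structures, the bonds that change, the level and the medium. What it lacked was any number of the calculation. Here is the drawn reaction that the forecaster had before it: `COC[CH2:3][OH:6].CC[N:4]=[C:7](C)C>>COC[CH:3]=[O:6].CC[NH:4][CH:7](C)C`.

The step drawn here, read from left to right, is an uncatalysed transfer of two hydrogens from an alcohol to an imine.

Partner A is `COC[CH2:3][OH:6]`, which bears C3, H3, O6 and H6, and partner B is `CC[N:4]=[C:7](C)C`, which bears N4 and C7.

Read the drawing with me, atom by atom. On the left of the arrow, H3 sits on C3 and H6 sits on O6. On the right, the former H3 sits on C7 and the former H6 sits on N4. So H3-C3 and O6-H6 break, while H3-C7 and H6-N4 form. In the same drawing, C3-O6 rises to a double bond and C7-N4 drops to a single bond. C3 carries a methoxymethyl group, C7 carries two methyl groups, and N4 carries an ethyl group.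

Now follow the forecaster's thinking. The forecaster reasoned that both hydrogens would move in a single event through one cyclic transition state. It reasoned that a neutral double transfer with no acid or metal to help should be intrinsically hard. It argued that both hydrogens would have to be in mid-flight at once. The forecaster inferred a firm figure for the barrier from that difficulty. The transfer of H3 should stand about midway at the transition state, with H3-C3 stretched. The forecaster expected H6 to run slightly ahead on its way to the basic nitrogen N4. The forecaster reasoned that the gain from H6-N4 should balance the other bond changes. It concluded that the reaction would be close to thermoneutral. The forecaster reasoned that such a balance should place the transition state centrally between reactant and product.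

With that in mind, we can turn to the calculation, one question at a time. Here the level is ωB97M-V/def2-TZVP//B3LYP-D3(BJ)/def2-SVP in the gas phase, energies are told in electronic energy and a barrier is measured from the separated molecules, save where something else is named. Between the two sides of the drawing stands a reaction energy of 1.0 kcal/mol between the separate, relaxed molecules of the two sides, in electronic energy at ωB97M-V/def2-TZVP//B3LYP-D3(BJ)/def2-SVP in the gas phase. For the frontier orbitals of the two partners, the gap from the HOMO of partner A to the LUMO of partner B at B3LYP-D3(BJ)/def2-SVP, 7.3 eV, is smaller than the gap from the HOMO of partner B to the LUMO of partner A at B3LYP-D3(BJ)/def2-SVP, 7.7 eV.

The climb can be split into what each partner pays to bend and what the two bent partners get back from each other. The 79.7 kcal/mol of electronic energy to distort partner A, the 9.6 kcal/mol of electronic energy to distort partner B and the electronic interaction energy of -72.2 kcal/mol between them add up to the barrier of 17.1 kcal/mol in electronic energy above the separated molecules at B3LYP-D3(BJ)/def2-SVP in the gas phase.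

For the height of the step itself, the calculation arrives at a barrier that comes to 27.7 kcal/mol above the separated molecules, in electronic energy at ωB97M-V/def2-TZVP//B3LYP-D3(BJ)/def2-SVP in the gas phase. The blind forecast of 38.0 kcal/mol for the barrier in electronic energy above the separated molecules at ωB97M-V/def2-TZVP//B3LYP-D3(BJ)/def2-SVP in the gas phase was 10.3 kcal/mol too high.

Next comes the geometry of the saddle point, taken one bond at a time. On the carbon side the path opens with an H3-C3 distance of 1.11 Å at the reactant end of the path and moves on to an H3-C3 distance of 1.25 Å at the transition state. The forecast of 1.40 Å for H3-C3 was 0.15 Å too long.

On the nitrogen side the path closes with an H6-N4 distance of 1.02 Å at the product end of the path, set against an H6-N4 distance of 1.10 Å at the transition state. The forecast of 1.25 Å for H6-N4 was 0.15 Å too long.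

The other two bonds on our list complete the picture of the optimised structure, which has an H3-C7 distance of 1.55 Å and an O6-H6 distance of 1.49 Å.

Distances alone leave one question open: how far has each bond come by the saddle point? Bond orders are Wiberg bond orders in the IAO basis and charges are IAO charges, at B3LYP-D3(BJ)/def2-SVP. Around H3, H3-C3 has covered 35% of the way to its product bond order at the transition state, and H3-C7 has covered 32% of the way to its product bond order. Around H6, O6-H6 has covered 73% of the way to its product bond order, and H6-N4 has covered 72% of the way to its product bond order. The two bonds between heavy atoms show C3-O6 with a bond order of 1.30 and C7-N4 with a bond order of 1.38.

Now step back and look at the path as a whole. The path has a single stage. The balance among the bonds comes to a synchronicity of 0.76 at the transition state. On average the four forming and breaking bonds stand at 53% of their change in bond order at the transition state. The blind forecast that the transition state would be central holds: this is a central transition state.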